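The forecaster had the drawn structures, the bonds that change and the question, and nothing from the calculation: no length, no energy. The step as drawn: `c12c(C)c3n(CC[N:1](CCC[CH2:8][Br:2])[C@H]3c3ccc(cc3)Br)c1cccc2>>[CH2:8]1CCC[N+:1]21CCn1c3c(c(c1[C@@H]2c1ccc(cc1)Br)C)cccc3.[Br-:2]`. The drawing shows a ring closure in which an amine expels bromide from its own chain.

N1 has three carbon neighbours, one of them the ring carbon that bears the bromophenyl group, another the first carbon of the chain that ends in C8. C8 carries Br2. Two bonds change: N1-C8 forms and C8-Br2 breaks. The reactant is neutral. In the products the chain has closed a ring on N1, which bears a formal positive charge, and Br2 stands apart as bromide. The bromine on the aryl ring is untouched on both sides.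

The forecaster reasoned that charge separation in the gas phase would be paid for almost entirely by the attraction between the departing bromide and the ammonium centre. The forecaster concluded that this would push the barrier up. It expected a small cost from the short tether, which should bend the approach away from linear. The forecaster argued that the large polarizable framework should help to carry the charge. It thought that nearby carbon-hydrogen bonds could cradle the leaving bromide. It assumed that no association penalty would apply. The forecaster judged that these points should net out to one figure for the barrier. For the transition state the forecaster pictured strong polarization. It expected C8-Br2 to be stretched past its normal length, and it expected N1-C8 to stay moderately longer than a finished ammonium bond.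

Now the numbers. OrbMol v2 (a neural network potential) yielded the energies and structures. For everything below, gas-phase electronic energy is meant, counted from the minimum on the reactant side.

Height comes up front. The computation gives a 28.4 kcal/mol barrier. The blind forecast of 25.0 kcal/mol for the barrier lay 3.4 kcal/mol too low. Next comes a 0.5 kcal/mol reaction energy between the path's two minima, the products staying together as an ion pair. The barrier comes from one initial conformer.

On to the bonds. GFN2-xTB yielded the Wiberg bond orders. The saddle point carries an N1-C8 bond order of 0.38 at the transition state, beside a C8-Br2 bond order of 0.51.

On the bromide side the optimised structures have C8-Br2 at 1.95 Å at the path's start, then C8-Br2 at 2.54 Å at the saddle point. The guess of 2.60 Å for C8-Br2 came out 0.06 Å too long.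

On the nitrogen side the computed geometries give N1-C8 at 1.52 Å at the product end of the path, and N1-C8 at 1.96 Å in the transition state. The guess of 2.05 Å for N1-C8 proved 0.09 Å too long. The potential approximates ωB97M-V/def2-TZVPD. The uphill reaction energy belongs to the gas phase. A polar solvent stabilises the ammonium and bromide ions, and there such a ring closure runs downhill.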